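Student: How close can someone get to the barrier and the transition-state geometry of this fragmentation from the drawing alone?

Let us begin with what the forecaster could see, and what not. It had the structures, `C[C:6](O)([OH:3])[C:9]1=[CH:7][CH:4]1C>>C[C:6](O)=[O:3].C[CH2:4][C:9]#[CH:7]`, the list of bonds that change, and the method and medium; it had no computed number at all. The reactant `C[CH:4]1[CH:7]=[C:9]1[C:6](C)(O)[OH:3]` carries a three-membered ring with one double bond inside it, and on C9 of that ring hangs C6, a carbon with a methyl group and two hydroxyl groups. The products are `C[C:6](=[O:3])O` and `[CH:7]#[C:9][CH2:4]C`. Reading the labels, C4-H3 forms, while H3-O3, C9-C6 and C4-C7 break. The reacting atoms make up a ring of six atoms at the transition state.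

Now the reasoning from those drawings. The forecaster reasoned that the small unsaturated ring would give up stored energy with every bit of stretching of its opening bond, so that the opening should cost next to nothing. It also thought that the carbon bearing the two hydroxyl groups should collapse readily to a carbonyl group, with the hydroxyl group that keeps its hydrogen expected to help. The forecaster judged the step to be strongly energy-releasing. From these points it expected a barrier under that of a comparable fragmentation lacking the small ring. It expected the transition state to come early. The opening ring bond should then be stretched only somewhat, and the new bond from carbon to hydrogen should still be well beyond a normal bonding distance.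

Then comes the calculation, starting with geometry. The ring bond begins with a C4-C7 distance of 1.51 Å at the reactant end of the path, and the optimised saddle point has a C4-C7 distance of 2.24 Å at the transition state. On this ring bond, the forecast of 1.95 Å for C4-C7 is 0.29 Å shorter than the calculated value. The migrating hydrogen is the next thing to look at. For it the saddle point shows a C4-H3 distance of 1.33 Å and an H3-O3 distance of 1.28 Å. The forecast of 1.50 Å for C4-H3 is 0.17 Å longer than the calculated value.

How far have the bonds come at that point? A word on definitions: charges are IAO charges and bond orders are Wiberg bond orders in the IAO basis, at B3LYP-D3(BJ)/def2-SVP. By that measure, C4-C7 has covered 61% of the way to its product bond order at the transition state, and C9-C6 has covered 23% of the way to its product bond order. For the hydrogen transfer, H3-O3 and C4-H3 are about equally far along at the transition state. Over the whole set, the four forming and breaking bonds have made 48% of their change in bond order on average at the transition state. Regarding the place of the saddle point on the path, the blind forecast that the transition state would be early does not hold: this is a central transition state.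

That leaves the energy, and its convention: barriers are counted from the minimum at the reactant end of the path; unless something else is named they are given in electronic energy, in the gas phase, at ωB97M-V/def2-TZVP//B3LYP-D3(BJ)/def2-SVP. The two ends of the path are separated by a reaction energy of -25.7 kcal/mol in electronic energy between the minima at the two ends of the path at ωB97M-V/def2-TZVP//B3LYP-D3(BJ)/def2-SVP in the gas phase. The climb comes out as a barrier of 59.0 kcal/mol in electronic energy above the minimum at the reactant end of the path at ωB97M-V/def2-TZVP//B3LYP-D3(BJ)/def2-SVP in the gas phase. Set against this number, the blind forecast of 30.0 kcal/mol for the barrier in electronic energy above the minimum at the reactant end of the path at ωB97M-V/def2-TZVP//B3LYP-D3(BJ)/def2-SVP in the gas phase lies 29.0 kcal/mol under the calculated value.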